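In `C=C[C:1]#[N+:2][O-:9]`, C1 carries a vinyl group and has a triple bond to N2; N2 bears a positive formal charge and O9, bonded to it, a negative one. In `O=C(C(F)(F)F)[C:6]1=[CH:4]CCC1`, C4 and C6 are the two ends of the double bond of a five-membered carbon ring. C4 carries one hydrogen, and C6 carries a carbonyl group with a trifluoromethyl group on its far side. The reaction as drawn is `C=C[C:1]#[N+:2][O-:9].O=C(C(F)(F)F)[C:6]1=[CH:4]CCC1>>C=C[C:1]1=[N:2][O:9][C@@:6]2(C(=O)C(F)(F)F)CCC[C@@H:4]12`. The step drawn here, read from left to right, is a 1,3-dipolar cycloaddition of a nitrile oxide to an alkene. Two bonds form, C1-C4 and O9-C6. C4-C6 drops to a single bond, and C1-N2 is drawn as a triple bond on the left and as a double bond on the right. In the product, C1, N2, O9, C6 and C4 make up a new five-membered ring, and C6 still bears the carbonyl group. At the saddle point the reacting atoms form a ring of five atoms, and the shape is s-cis: the oxygen of the non-reacting carbonyl group is on the same side of its bond to C6 as the double bond C4-C6.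

The saddle point and the minima on both sides were optimised at B3LYP-D3(BJ)/def2-SVP, and every other level is a single point on those structures. How high is the barrier to this saddle point, and how far does its number differ from level to level? The setting, unless another is named: electronic energy, B3LYP-D3(BJ)/def2-SVP, the gas phase, with a barrier measured from the separated molecules.

A change of basis set comes first: from B3LYP-D3(BJ)/def2-SVP to B3LYP-D3(BJ)/6-31G(d)//B3LYP-D3(BJ)/def2-SVP the barrier, counted from the separated molecules, moves by 0.8 kcal/mol: the two values count as about the same; both barriers are in electronic energy in the gas phase. A change of functional on the same basis set is next: from B3LYP-D3(BJ)/def2-SVP to ωB97X-D/def2-SVP//B3LYP-D3(BJ)/def2-SVP the barrier, counted from the separated molecules, rises by 3.9 kcal/mol; both barriers are in electronic energy in the gas phase. Two levels then differ in functional and basis set alike. For the first of them, from B3LYP-D3(BJ)/def2-SVP to M06-2X/6-311+G(d,p)//B3LYP-D3(BJ)/def2-SVP the barrier, counted from the separated molecules, rises by 6.3 kcal/mol; both barriers are in electronic energy in the gas phase. For the second, from B3LYP-D3(BJ)/def2-SVP to ωB97M-V/def2-TZVP//B3LYP-D3(BJ)/def2-SVP the barrier, counted from the separated molecules, rises by 5.8 kcal/mol; both barriers are in electronic energy in the gas phase.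

Now the barriers themselves, in the same order of levels. The calculation starts from a 4.2 kcal/mol barrier above the separated molecules, in electronic energy at B3LYP-D3(BJ)/def2-SVP in the gas phase. The change of basis set brings a 3.4 kcal/mol barrier above the separated molecules, in electronic energy at B3LYP-D3(BJ)/6-31G(d)//B3LYP-D3(BJ)/def2-SVP in the gas phase. Next stands an 8.1 kcal/mol barrier above the separated molecules, in electronic energy at ωB97X-D/def2-SVP//B3LYP-D3(BJ)/def2-SVP in the gas phase. Then comes a 10.5 kcal/mol barrier above the separated molecules, in electronic energy at M06-2X/6-311+G(d,p)//B3LYP-D3(BJ)/def2-SVP in the gas phase. The series closes with a 10.0 kcal/mol barrier above the separated molecules, in electronic energy at ωB97M-V/def2-TZVP//B3LYP-D3(BJ)/def2-SVP in the gas phase.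

What is the energy of the whole step, from the two reactants to the product? The same order of levels opens with a reaction energy of -40.9 kcal/mol between the separate, relaxed molecules of the two sides, in electronic energy at B3LYP-D3(BJ)/def2-SVP in the gas phase. The change of basis set brings a reaction energy of -43.9 kcal/mol between the separate, relaxed molecules of the two sides, in electronic energy at B3LYP-D3(BJ)/6-31G(d)//B3LYP-D3(BJ)/def2-SVP in the gas phase. Next stands a reaction energy of -47.6 kcal/mol between the separate, relaxed molecules of the two sides, in electronic energy at ωB97X-D/def2-SVP//B3LYP-D3(BJ)/def2-SVP in the gas phase. Then comes a reaction energy of -46.1 kcal/mol between the separate, relaxed molecules of the two sides, in electronic energy at M06-2X/6-311+G(d,p)//B3LYP-D3(BJ)/def2-SVP in the gas phase. The series closes with a reaction energy of -48.0 kcal/mol between the separate, relaxed molecules of the two sides, in electronic energy at ωB97M-V/def2-TZVP//B3LYP-D3(BJ)/def2-SVP in the gas phase.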